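`C/[CH:4]=[CH:6]/[CH2:7][B-:1](F)(F)[N+:8](C1CC1)=[CH2:9]`

Let us begin with the one thing we change: the group on N8. One member carries a cyclopropyl group there, the other an acetoxymethyl group, and the rest of the structure is identical. We put the cyclopropyl member on the board as `C/[CH:4]=[CH:6]/[CH2:7][B-:1](F)(F)[N+:8](C1CC1)=[CH2:9]>>C[C@H:4]([CH2:9][N:8](C1CC1)[B:1](F)F)[CH:6]=[CH2:7]`, and beside it the reactant of the acetoxymethyl member, `[CH2:9]=[N+:8](COC(C)=O)[B-:1](F)(F)[CH2:7]/[CH:6]=[CH:4]/C`. Reading the drawing, C4-C9 forms and C7-B1 breaks. Along the way C4-C6 drops to a single bond, C6-C7 rises to a double bond, and N8-C9 drops to a single bond. The reacting atoms C4, C6, C7, B1, N8 and C9 make up a ring of six atoms, and the saddle point of each member has it as a boat.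

Where does our group sit relative to all this? It stands on N8, and N8 neither gains nor loses a neighbour. Its neighbours in the ring are C9, an end of the forming bond, and B1, an end of the breaking bond. So the varied group sits on a ring atom, one bond away from each of the two atoms where a bond is made or lost.

That leaves us with open questions. What happens to the barrier? At the saddle point, how far have the two bonds come in each member, and how evenly do they change? Where does each step end?

Any energy on this board is read one way: unless the sentence names something else, read every energy as electronic energy at ωB97M-V/def2-TZVP on geometries from B3LYP-D3(BJ)/def2-SVP in the gas phase and every barrier as measured from the reactant at its lowest located minimum. For the barrier, the calculation tells us that from the cyclopropyl member to the acetoxymethyl member the barrier in electronic energy above the reactant at its lowest located minimum at ωB97M-V/def2-TZVP//B3LYP-D3(BJ)/def2-SVP in the gas phase goes down by 1.5 kcal/mol, from 15.4 kcal/mol to 13.9 kcal/mol.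

Now we look at each transition state in turn, and for that we need a second convention: the bond orders are of Wiberg's kind, in the IAO basis and the charges are IAO charges, at B3LYP-D3(BJ)/def2-SVP. Where on the path does the saddle point stand? In the calculation, the transition state is central in both members. N8 is bonded to C9, and C4-C9 is the bond we ask about at that atom; then comes C7-B1 at B1. What share of their change have these two bonds made, and what charges sit on their end atoms? The two members are about the same in the mean share of their change in bond order that the two forming and breaking bonds have made, the charge on C4, the charge on C7, the charge on B1 and the charge on C9, all at the transition state.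

How evenly do the two bonds change in each member? The synchronicity at the transition state of the cyclopropyl member, 0.96, is larger than that at the transition state of the acetoxymethyl member, 0.89.

Now the end of the step. Each drawn product has N8 bonded to B1 with its two fluorines, C9 bonded to C4, and a double bond at C6-C7. For these two products, the calculation finds that the reaction energy in electronic energy between the reactant and the product, each at its lowest located minimum at ωB97M-V/def2-TZVP//B3LYP-D3(BJ)/def2-SVP in the gas phase for the cyclopropyl member, -27.4 kcal/mol, is higher than that for the acetoxymethyl member, -28.5 kcal/mol.

For a second look at the barriers, the barrier in electronic energy above the reactant at its lowest located minimum at B3LYP-D3(BJ)/def2-SVP in the gas phase for the cyclopropyl member, 11.8 kcal/mol, is higher than that for the acetoxymethyl member, 10.4 kcal/mol.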